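Reading the groups off `COC[C@@:2]1(C)[O:4][O:6][O:3][CH2:1]1>>[O+:3]([O-:6])=[CH2:1].COC[C:2](C)=[O:4]`: ring carbon C2 carries a methyl group and a methoxymethyl group, and its neighbour C1 is a bare methylene end. The step drawn here, read from left to right, is a cycloreversion of a primary ozonide to a carbonyl oxide and a carbonyl compound. The reactant `COC[C@:2]1(C)[CH2:1][O:3][O:6][O:4]1` is a five-membered ring of two carbons and three oxygens in a row, with O4 on C2 and O3 on C1. Two bonds break: C1-C2 between the ring carbons, and O6-O4 inside the oxygen chain. C1-O3 rises to a double bond, and O4-C2 rises to a double bond. New in `[CH2:1]=[O+:3][O-:6]` are the positive charge on O3 and the negative charge on O6, which is now a terminal oxygen bound to O3 alone. In `COC[C:2](C)=[O:4]`, C2 bears O4 as its carbonyl oxygen, and the stereocentre at C2 is gone. The geometries come from B3LYP-D3(BJ)/def2-SVP; the barriers, electronic energies in the gas phase, count from the reactant at its lowest located minimum. This step's barrier is 28.8 kcal/mol at M06-2X/def2-TZVP and 27.4 kcal/mol at ωB97M-V/def2-TZVP: it moves by -1.4 kcal/mol. In its class, 31 steps computed alike, the same change comes to -1.4 kcal/mol in the median and to between -1.8 kcal/mol and -1.3 kcal/mol in eight of ten: this step lies inside that span. An estimate for a next step of the class computed alike: its barrier at M06-2X/def2-TZVP and the class's median on top, 0.4 kcal/mol either way, for the barrier at ωB97M-V/def2-TZVP; eight of ten or more of the counted steps bear that out. This step's own barriers, 28.8 kcal/mol at M06-2X/def2-TZVP and 27.4 kcal/mol at ωB97M-V/def2-TZVP, differ by 1.4 kcal/mol; once the median is added the distance is 0.0 kcal/mol (the sum: 27.4 kcal/mol): within the allowance. This step belongs to the 31 steps counted. ωB97M-V/def2-TZVP puts the barriers of this class too high, and here B3LYP-D3(BJ)/def2-SVP happens to be the better guide: in the gas phase it gives this step an electronic barrier of 17.9 kcal/mol above the reactant at its lowest located minimum.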